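`c1ccc([N+:6](=[CH2:2])[O-:5])cc1.C[C:9]#[C:7]Br>>C[C:9]1=[C:7](Br)[CH2:2][N:6](c2ccccc2)[O:5]1`

`CC[N+:6](=[CH2:2])[O-:5].C[C:9]#[C:7]Br>>CC[N:6]1[CH2:2][C:7](Br)=[C:9](C)[O:5]1`

The two reactions drawn here belong to one class: read from left to right, each is a 1,3-dipolar cycloaddition of a nitrone to an alkyne.

The two structures differ at one position: the group on N6 is a phenyl ring in the phenyl member and an ethyl group in the ethyl member. Everything else in the drawings is shared. Each nitrone has a methylene carbon, C2, double-bonded to N6, which carries the formal positive charge, and N6 is singly bonded to O5, which carries the formal negative charge. The alkyne partner is the same molecule in both members: C7 bears bromine, C9 bears a methyl group, and a triple bond joins them. Two bonds form, C2-C7 and O5-C9. C2-N6 drops to a single bond, C7-C9 drops from a triple to a double bond, and no bond breaks in the drawing. The changed group sits on N6, an atom that takes part in neither new bond; it stands next to C2 and O5, the two nitrone atoms that gain one. In the phenyl member a ring carbon is attached to N6, in the ethyl member a methylene carbon. Each product is a neutral five-membered ring of O5, N6, C2, C7 and C9, with bromine on C7, the methyl group on C9 and a C7-C9 double bond, and the varied group remains on N6.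

Two barriers that lie 1.0 kcal/mol or less apart count as too close to call; both members' barriers are counted from the separated molecules; the level and the medium stay the same throughout: B3LYP-D3(BJ)/def2-SVP, in the gas phase; no structure is optimised anew for the other kind of energy: geometries and harmonic frequencies are those of B3LYP-D3(BJ)/def2-SVP; 298.15 K and 1 atm, ideal gas, are the conditions of the free energies; at the saddle point the two molecules move as one: of two molecules' translation and rotation only one molecule's is left, and the free energy counts that loss where the electronic energy does not. The barriers in electronic energy are 4.5 kcal/mol for the phenyl member and 7.2 kcal/mol for the ethyl member: the phenyl member has the lower barrier, by 2.7 kcal/mol. The phenyl member comes to a barrier of 16.9 kcal/mol in free energy, the ethyl member to one of 19.7 kcal/mol: the phenyl member has the lower barrier, by 2.8 kcal/mol. From electronic energy to free energy the phenyl member's barrier moves by +12.4 kcal/mol and the ethyl member's by +12.5 kcal/mol; the gap between the two, counted as the ethyl member's barrier less the phenyl member's, changes from +2.7 kcal/mol to +2.8 kcal/mol, by 0.1 kcal/mol. For the 264 pairs counted in this class, which 272 reactions make up, a single barrier moves by a median of 13.4 kcal/mol, the gap of a pair by a median of 0.5 kcal/mol, signs left aside; eight of ten gaps stay within 0.9 kcal/mol; where the gap is called in electronic energy, in 181 pairs, the order holds in free energy in 162, turns in none and is too close to call in 19; this pair is among those counted. If a further pair of this class is in question, the gap in electronic energy carries over to free energy as it is, within 0.9 kcal/mol in eight cases of ten; the barriers themselves move at least twice as far: 13.4 kcal/mol in the median against 0.5 kcal/mol; what is counted is what the change of the kind of energy does to a pair's gap, not the error of the harmonic treatment. This pair's gap moves by 0.1 kcal/mol, within the allowance of 0.9 kcal/mol; the phenyl member has the lower barrier in electronic energy and in free energy alike: the order holds.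

How often such an estimate holds was counted on some computed cases of the class; for further cases it may hold less often.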